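We begin with what the forecaster can see: the structures, the bonds that change, the level, the medium and the question. What it cannot see is any number from the calculation. On the board stands the step: `C/[N+:3]([CH2-:6])=[CH:8]/C.C/[CH:1]=[CH:2]/OC(F)(F)F>>C[N:3]1[CH2:6][C@H:1](C)[C@@H:2](OC(F)(F)F)[C@H:8]1C`. The step drawn here, read from left to right, is a 1,3-dipolar cycloaddition of an azomethine ylide to an alkene. Partner A is `[CH2-:6]/[N+:3](C)=[CH:8]\C`, which bears N3, C6 and C8, and partner B is `C/[CH:1]=[CH:2]/OC(F)(F)F`, which bears C1 and C2.

Let us read the drawing. N3 carries a methyl group and the formal positive charge. It stands between C6, a methylene end with the formal negative charge, and C8, which bears a methyl group. C1 carries a methyl group, and C2 carries the oxygen of the trifluoromethoxy group. Two bonds form, C6-C1 and C8-C2, and a five-membered ring closes. C8-N3 and C2-C1 each drop to a single bond.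

Now the forecaster's reasoning, as it went. The forecaster reasoned that an azomethine ylide would have a small frontier-orbital gap toward almost any alkene, so the dipole should react readily. The forecaster judged partner B to be neither activated nor a very good partner. It expected the two methyl groups and the trifluoromethoxy group to add to the barrier. On the bonds, the forecaster pictured C6 as the more carbanion-like end of the ylide. The forecaster mistook C1 for the natural site of attack by a nucleophile since it lies remote from the oxygen; in fact that oxygen, a weak π donor, makes C1 the more electron-rich end of the alkene. On the forecaster's premise, C6-C1 should be the shorter forming bond at the transition state, and C8-C2 should be the longer. The forecaster reasoned that the step would be strongly exothermic, so the transition state should be early.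

Now we turn to the calculation, and to the saddle point itself. The path has a single stage. The calculation finds an endo transition state, with the reacting atoms in a ring of five atoms. Endo and exo go by the alkene's methyl group here, and not by its ether group. Take the bond at the oxygen-bearing carbon: the optimised structure has C8-C2 at 2.52 Å at the transition state. The forecast of 2.40 Å for C8-C2 came out 0.12 Å too short, which counts as a hit. For its counterpart at the methylene end we have C6-C1 at 2.39 Å. The forecast of 2.15 Å for C6-C1 came out 0.24 Å too short. To give these distances a scale, the finished ring has C8-C2 at 1.56 Å at the product end of the path, beside C6-C1 at 1.53 Å.

How far have the bonds come at the saddle point? By bond order is meant the Wiberg bond order in the IAO basis, by charge the IAO charge, at B3LYP-D3(BJ)/def2-SVP. The new bonds carry a bond order of 0.25 for C8-C2 at the transition state and a bond order of 0.29 for C6-C1. The neighbouring ring bonds carry a bond order of 1.32 for C8-N3, a bond order of 1.30 for C6-N3 and a bond order of 1.59 for C2-C1. C8-C2 stands at 25% of its change in bond order, and C6-C1 stands at 28% of its change in bond order. The two forming bonds have made 26% of their change in bond order on average. We also note a synchronicity of 0.94 at the transition state. C6-C1 and C8-C2 are about equally far along at the transition state. As for the place of the saddle point on the path, the blind forecast that the transition state would be early holds: the saddle point is early.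

What about charge passing between the molecules? Partner A has given up 0.17 e of charge at the transition state, and partner B has taken up 0.17 e of charge at the transition state.

That leaves the energies. Unless something else is named, an energy here is an electronic energy at ωB97M-V/def2-TZVP on geometries from B3LYP-D3(BJ)/def2-SVP in the gas phase and a barrier is counted from the separated molecules. For the whole step the calculation gives a reaction energy of -73.0 kcal/mol between the separate, relaxed molecules of the two sides, in electronic energy at ωB97M-V/def2-TZVP//B3LYP-D3(BJ)/def2-SVP in the gas phase. What stands between the two sides is a barrier that comes to 3.7 kcal/mol above the separated molecules, in electronic energy at ωB97M-V/def2-TZVP//B3LYP-D3(BJ)/def2-SVP in the gas phase. The blind forecast of 14.0 kcal/mol for the barrier in electronic energy above the separated molecules at ωB97M-V/def2-TZVP//B3LYP-D3(BJ)/def2-SVP in the gas phase came out 10.3 kcal/mol too high.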